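`N#CC[C:5]([CH:6]=[CH2:9])=[N+:2]=[N-:7]`

Let us start at the board with what sits on the reacting atoms. C5 is the busy centre: it carries the two diazo nitrogens, N2 and then the terminal N7, and it also carries a vinyl group, whose inner carbon is C6 and whose methylene end is C9. The third substituent on C5 is a cyanomethyl group, with the cyano group one carbon away from C5. C5 has no hydrogen, C6 has one, and C9 has two in the reactant. Read along the atoms, C9, C6, C5, N2 and N7 form an open chain of five, with C9 and N7 at its two ends.

Here is the step as drawn: `N#CC[C:5]([CH:6]=[CH2:9])=[N+:2]=[N-:7]>>N#CC[C:5]1=[CH:6][CH2:9][N:7]=[N:2]1`.

As drawn, from left to right, this step is a 1,5-electrocyclisation of a vinyldiazo compound to a 3H-pyrazole.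

One molecule goes in and one comes out, and the cyanomethyl group is the same on both sides of the arrow. The ring in the product has five members. C9 and N7 are joined in that ring, so C9-N7 forms. C6-C5 rises to a double bond, and C9-C6 and C5-N2 each drop to a single bond. N2-N7 is drawn as a double bond on both sides of the arrow. C9 now stands in the ring as a methylene, with its two hydrogens.

The drawing leaves open how high the path climbs, where along it the transition state lies, and in how many stages the bonds change. Two conventions go up on the board. Unless something else is named, an energy here is an electronic energy at B3LYP-D3(BJ)/def2-SVP in the gas phase, and a barrier is counted from the minimum at the reactant end of the path. By bond order is meant the Wiberg bond order in the IAO basis.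

We walk from the reactant end with C9 and N7 in view, and at 24% of the stretch of the path in which the bonds change the electronic energy at B3LYP-D3(BJ)/def2-SVP in the gas phase is 20.9 kcal/mol above the minimum at the reactant end of the path, with C9-N7 at 2.39 Å (bond order 0.26).

In how many stages do the bonds change? Along the path the bonds change in one stage.

Where does the transition state lie? The transition state comes at 41% of the stretch of the path in which the bonds change, and judged by how far the bond changes have come, the transition state is early.

How high is the saddle? The calculation gives a 23.9 kcal/mol barrier in electronic energy above the minimum at the reactant end of the path at B3LYP-D3(BJ)/def2-SVP in the gas phase. Beside it stands a 23.9 kcal/mol barrier in electronic energy above the minimum at the reactant end of the path at ωB97M-V/def2-TZVP//B3LYP-D3(BJ)/def2-SVP in the gas phase.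

At what point of the stretch is C9-N7 half changed? C9-N7 is half changed at 49% of the stretch of the path in which the bonds change.

We go on past the saddle, still looking at C9 and N7, and at 98% of the stretch of the path in which the bonds change the electronic energy at B3LYP-D3(BJ)/def2-SVP in the gas phase is 6.5 kcal/mol below the minimum at the reactant end of the path, with C9-N7 at 1.58 Å (bond order 0.96). At 98% of that stretch the path is not yet at its end: the energy there lies 4.2 kcal/mol above the minimum at the product end of the path. The step has a reaction energy of -10.7 kcal/mol in electronic energy between the minima at the two ends of the path at B3LYP-D3(BJ)/def2-SVP in the gas phase. With the geometries unchanged, a better level, ωB97M-V/def2-TZVP, gives this step a reaction energy of -18.5 kcal/mol.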